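Student: How close can somebody get to the barrier and the transition state of this step from the structures alone?

Tutor: Start with what the forecaster could see, and what it could not. It had the drawn structures, the bonds that change, the level and the medium in front of it, and it had no number from the calculation at all. Put yourself in its place and look at the same drawing: `O=C1CC[N+:8](=[CH2:6])[N-:9]1.C1COC(C[C:4]#[CH:5])O1>>O=C1CC[N:8]2[CH2:6][CH:5]=[C:4](CC3OCCO3)[N:9]12`. The step drawn here, read from left to right, is a 1,3-dipolar cycloaddition of an azomethine imine to an alkyne. Partner A is `[CH2:6]=[N+:8]1CCC(=O)[N-:9]1`, which bears C6, N8 and N9, and partner B is `[CH:5]#[C:4]CC1OCCO1`, which bears C4 and C5.

Read partner A slowly. It is built on a five-membered ring that holds a carbonyl group. Two neighbouring ring atoms are nitrogens, N8 and N9. N8 carries the formal positive charge and a double bond to the methylene carbon C6, and N9 carries the formal negative charge and stands next to the carbonyl carbon. Partner B is a terminal alkyne. C5 is the end that bears hydrogen, and C4 bears a methylene group that leads to a five-membered ring with two oxygens.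

Now the bonds. C6-C5 forms, and N9-C4 forms. C6-N8 drops to a single bond, and the triple bond C5-C4 ends up double.

What would somebody make of that drawing? The forecaster reasoned that the terminal carbon C5 should engage the iminium carbon C6 first, since C5 would carry the larger coefficient of the occupied alkyne orbital and would be the less hindered end. The forecaster judged N9 to be the less reactive terminus, with its negative charge expected to spread into the carbonyl group. From this it expected C6-C5 to be clearly shorter than N9-C4 at the saddle point. Both forming bonds should stay long, because the linear triple bond would bend only modestly. The ring of the dipole and the spread of its charge should also keep them long. The forecaster concluded that long forming bonds and a modestly distorted alkyne should mean an early transition state.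

For the barrier, the forecaster reasoned that partner A should be a fairly reactive dipole. The forecaster thought partner B adequate but unactivated, since its side group would neither donate nor withdraw by conjugation. It expected a barrier between the values of strongly activated partners and those of unactivated alkenes.

Now to the calculation, one item at a time. The saddle point it locates has a single imaginary frequency of 397i cm-1. Of the stretching of the two forming bonds in the imaginary mode, C6-C5 makes up 80%.

Take the new carbon-carbon contact next. The optimised structure has C6-C5 at 2.09 Å at the transition state. The forecast of 2.20 Å for C6-C5 came out 0.11 Å too long, which counts as a hit. As a yardstick, the drawn product has C6-C5 at 1.51 Å at the product end of the path.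

Then comes the contact between nitrogen and the internal alkyne carbon, where the saddle point has N9-C4 at 2.48 Å at the transition state. The forecast of 2.48 Å for N9-C4 came out exactly right, which counts as a hit. The yardstick here is N9-C4 at 1.40 Å at the product end of the path.

Bonds can also be followed by their order; charges are IAO charges and bond orders are Wiberg bond orders in the IAO basis, at B3LYP-D3(BJ)/def2-SVP. At the saddle point you can read off C6-C5 with a bond order of 0.39 at the transition state and N9-C4 with a bond order of 0.19. The two bonds that give up order stand at C6-N8 with a bond order of 1.38 and C5-C4 with a bond order of 2.48. Expressed as progress, C6-C5 stands at 38% of its change in bond order, while N9-C4 stands at 18% of its change in bond order. On average the two forming bonds stand at 28% of their change in bond order.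

Now the place of the saddle point along the path. The blind forecast that the transition state would be early holds: the saddle point is early.

For the energies, energies are given in electronic energy at ωB97M-V/def2-TZVP//B3LYP-D3(BJ)/def2-SVP in the gas phase and a barrier is counted from the complex of the two partners, unless something else is named. Begin with the two ways the frontier orbitals of the partners can pair up. The gap from the HOMO of partner A to the LUMO of partner B at B3LYP-D3(BJ)/def2-SVP, 7.3 eV, is larger than the gap from the HOMO of partner B to the LUMO of partner A at B3LYP-D3(BJ)/def2-SVP, 5.4 eV.

Then comes the cost of reshaping each molecule. Partner A needs 13.2 kcal/mol of electronic energy to distort partner A into its transition-state shape at B3LYP-D3(BJ)/def2-SVP in the gas phase. Partner B needs 12.4 kcal/mol of electronic energy to distort partner B into its transition-state shape at B3LYP-D3(BJ)/def2-SVP in the gas phase. Set against that cost stands an electronic interaction energy of -24.4 kcal/mol between the two distorted partners at the transition state at B3LYP-D3(BJ)/def2-SVP in the gas phase.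

The whole step comes with a -50.7 kcal/mol reaction energy in electronic energy between the minima at the two ends of the path at ωB97M-V/def2-TZVP//B3LYP-D3(BJ)/def2-SVP in the gas phase.

Your question was about the height of the climb, and here the calculation gives a barrier that comes to 18.0 kcal/mol in electronic energy above the complex of the two partners at ωB97M-V/def2-TZVP//B3LYP-D3(BJ)/def2-SVP in the gas phase. The blind forecast of 17.5 kcal/mol for the barrier in electronic energy above the complex of the two partners at ωB97M-V/def2-TZVP//B3LYP-D3(BJ)/def2-SVP in the gas phase came out 0.5 kcal/mol too low, which counts as a hit.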